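`c1coc([C:8](c2ccco2)=[CH:2][CH2:5][N:7]=[N+:1]=[N-:3])c1`

Two labelled bonds concern you in this reaction, N3-C8 and N7-C5, one to be made and one to be broken: `c1coc([C:8](c2ccco2)=[CH:2][CH2:5][N:7]=[N+:1]=[N-:3])c1>>c1coc([C:8](c2ccco2)([N:3]=[N+:1]=[N-:7])[CH:2]=[CH2:5])c1`. As drawn, from left to right, this step is a [3,3]-sigmatropic shift of an allylic azide (Winstein rearrangement).

What do you have on the left? A molecule with an azide group, the three nitrogens N7, N1 and N3 in a row. N7 is bonded to the methylene carbon C5, and N3 is the free end of the azide, with the formal minus charge. N1 carries the formal plus charge. C5 is bonded to C2, an alkene carbon with one hydrogen, and the double bond C2-C8 runs on to C8. What sits at C8? Two furan rings, each joined through the ring carbon next to its oxygen, and no hydrogen. Now trace the chain N3, N1, N7, C5, C2, C8: you count six atoms, with N3 and C8 at its two ends.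

What do you have on the right? An isomer of the left-hand molecule, a tertiary azide. Which bond is new? N3-C8 forms, joining the two ends of that chain. Which bond is gone? N7-C5 breaks, and N7 becomes the free end of the azide, with the formal minus charge. And the carbons between? C5-C2 rises to a double bond and C2-C8 drops to a single bond, which gives a vinyl group with C5 as its methylene end.

The class is one in which one molecule becomes another; the level is B3LYP-D3(BJ)/def2-SVP in the gas phase, for geometries and harmonic frequencies too; both reaction energies are differences between the reactant and the product, each at its lowest located minimum, product side less reactant side. This step's reaction energy: 12.2 kcal/mol in electronic energy, 11.0 kcal/mol with zero-point energy; the correction is -1.2 kcal/mol. Every vibration keeps some energy even at absolute zero, its zero-point energy; the number of molecules stays the same, so no free motion is traded for vibration: the correction comes from vibrations that have grown stiffer or softer. For the 14,077 computed steps of whatever class in which one molecule becomes another, the largest with 26 non-hydrogen atoms, around a median of 0.0 kcal/mol, four in five of the corrections lie from -0.9 kcal/mol to +1.8 kcal/mol; a step of an unknown class can go by its electronic reaction energy alone, give or take 1.8 kcal/mol. In this one class 108 steps are counted: median correction -0.5 kcal/mol, four fifths of them between -0.9 kcal/mol and -0.3 kcal/mol; the step told here stands under that range. On a further step of the class the estimate of the reaction energy with zero-point energy is its electronic reaction energy less 0.5 kcal/mol, give or take 0.4 kcal/mol (how far that range reaches from its median); a margin here is on the correction alone, not on the reaction energy's own accuracy. Here the rule by the count of molecules leaves 12.2 kcal/mol as it stands, and the calculation gives 11.0 kcal/mol: a gap of 1.2 kcal/mol, inside that rule's margin of 1.8 kcal/mol. With the class known, 12.2 kcal/mol less 0.5 kcal/mol comes to 11.7 kcal/mol, which leaves 0.7 kcal/mol to the computed 11.0 kcal/mol, outside the class's margin of 0.4 kcal/mol; on this step the class's rule is the closer of the two.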